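To be made in `O=C1CC/[N+:4](=[CH:5]/c2ccc(Br)cc2)[N-:3]1.[CH2:2]=[O:7]>>O=C1CC[N:4]2[C@@H:5](c3ccc(Br)cc3)[O:7][CH2:2][N:3]12` are two bonds, C5-O7 and N3-C2. C5-N4 drops to a single bond, and O7-C2 drops to a single bond as well. The carbon of formaldehyde, C2, goes to N3, and its oxygen, O7, goes to C5.

The second reaction, `COC/[CH:5]=[N+:4]1/CCC(=O)[N-:3]1.[CH2:2]=[O:7]>>COC[C@H:5]1[N:4]2CCC(=O)[N:3]2[CH2:2][O:7]1`, carries the same labels on the same reacting atoms. The group on C5 is the one difference: it is 4-bromophenyl in the one member and methoxymethyl in the other. C5 is an atom that gains a bond, and the change sits directly on it. What does this swap do to the barrier, and what does it do to each new bond at the transition state?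

The barrier comes first. The level is ωB97M-V/def2-TZVP//B3LYP-D3(BJ)/def2-SVP in the gas phase, the energies are given in electronic energy and a barrier is counted from the separated molecules, unless something else is named. In the calculation, from the methoxymethyl member to the 4-bromophenyl member the barrier in electronic energy above the separated molecules at ωB97M-V/def2-TZVP//B3LYP-D3(BJ)/def2-SVP in the gas phase goes up by 2.2 kcal/mol, from 1.5 kcal/mol to 3.7 kcal/mol.

Now the two transition states, each looked at on its own. To follow the bonds, one scale is needed: bond orders are Wiberg bond orders in the IAO basis, at B3LYP-D3(BJ)/def2-SVP. Where on the path does each saddle point stand? In the optimised structures, the transition state is central in both members.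

The group stands on C5. The next bond to ask about is C5-O7. Across the pair, the two members are about the same in the mean share of their change in bond order that the two forming bonds have made and the share of its change in bond order that C5-O7 has made, all at the transition state.

N3 lies two bonds away from C5. How far has N3-C2 come in each member? For this bond, the share of its change in bond order that N3-C2 has made at the transition state of the 4-bromophenyl member, 55%, is larger than that at the transition state of the methoxymethyl member, 49%.

How evenly do the two new bonds change? As a computed measure of that evenness, the synchronicity at the transition state of the 4-bromophenyl member, 0.71, is smaller than that at the transition state of the methoxymethyl member, 0.78.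

Where does the step end? Computed for the whole step, the reaction energy in electronic energy between the separate, relaxed molecules of the two sides at ωB97M-V/def2-TZVP//B3LYP-D3(BJ)/def2-SVP in the gas phase for the methoxymethyl member, -34.6 kcal/mol, is lower than that for the 4-bromophenyl member, -30.0 kcal/mol.

One question remains: how do the two barriers stand at the level of the geometries themselves? In that computed comparison, the barrier in electronic energy above the separated molecules at B3LYP-D3(BJ)/def2-SVP in the gas phase for the 4-bromophenyl member, 3.8 kcal/mol, is higher than that for the methoxymethyl member, -0.4 kcal/mol.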